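`[CH2:5]=[N+:3]=[N-:7].CC(C)[C:4]#[CH:9]>>CC(C)[C:4]1=[CH:9][N:7]=[N:3][CH2:5]1`

`[CH2:5]=[N+:3]=[N-:7].c1ccc([C:4]#[CH:9])nc1>>c1ccc([C:4]2=[CH:9][N:7]=[N:3][CH2:5]2)nc1`

The two reactions shown share their class: either one, taken from left to right as drawn, is a 1,3-dipolar cycloaddition of a diazo compound to an alkyne.

The isopropyl member and the 2-pyridyl member share their diazo compound, a chain of three atoms: the methylene carbon C5, the central nitrogen N3 with a formal plus charge, and the end nitrogen N7 with a formal minus charge. Beside it on the left-hand side stands a terminal alkyne, with C4 and C9 joined by a triple bond: `[CH:9]#[C:4]C(C)C` in the isopropyl member, `[CH:9]#[C:4]c1ccccn1` in the 2-pyridyl member. The right-hand side of each reaction holds one neutral molecule with a ring of five atoms: C4, C9, N7, N3 and C5. It has two bonds that the left-hand side lacks, C5-C4 and N7-C9. C5-N3 drops to a single bond, and C4-C9 drops to a double bond. No bond is lost outright. The one group that changes is the substituent on C4: an isopropyl group, bonded through its central carbon, in the isopropyl member, and a 2-pyridyl group, bonded through the ring carbon beside the pyridine nitrogen, in the 2-pyridyl member. On both sides of each reaction, that group sits directly on C4, an atom whose bonds change.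

Two reaction energies within 1.0 kcal/mol of each other are too close to call; otherwise the more negative one is named as the lower; both reaction energies are defined alike: the difference between the separate, relaxed molecules of the two sides, with the left-hand side subtracted; the same structures, those optimised in the gas phase, are used in both media; the reaction energies compared are electronic ones, from the single level B3LYP-D3(BJ)/def2-SVP. Taken in the gas phase, the reaction energy is -54.2 kcal/mol in the isopropyl member's case and -58.8 kcal/mol in the 2-pyridyl member's; the two differ by 4.6 kcal/mol, with the 2-pyridyl member the lower. The isopropyl member has a reaction energy of -56.3 kcal/mol in a conductor-like polarizable continuum model of acetonitrile, the 2-pyridyl member one of -59.5 kcal/mol: the 2-pyridyl member is lower in reaction energy by 3.2 kcal/mol. Subtracting the isopropyl member's reaction energy from the 2-pyridyl member's gives the energy of a formal exchange: the 2-pyridyl member's reaction forwards, the isopropyl member's backwards. From the gas phase to the conductor-like model of acetonitrile, -2.1 kcal/mol is the shift of the isopropyl member's reaction energy and -0.7 kcal/mol that of the 2-pyridyl member's; with its sign, the difference is -4.6 kcal/mol before and -3.2 kcal/mol after the change, 1.4 kcal/mol apart. The count for this class covers 329 pairs built from 315 reactions: one reaction energy shifts by 1.0 kcal/mol and a pair's difference by 0.6 kcal/mol (median sizes); in eight pairs out of ten the difference changes by 1.6 kcal/mol at most; ranking is possible in the gas phase for 261 pairs: in the conductor-like model of acetonitrile the ranking comes out the same in 227, opposite in none, too close to call in 34; this pair is part of that count. For a pair of the class that was not counted, the difference in the gas phase is kept as the estimate in the conductor-like model of acetonitrile, with 1.6 kcal/mol either way covering eight cases out of ten; of the 261 ranked pairs the ranking survives in 227; the 0.6 kcal/mol of a difference compares with 1.0 kcal/mol for a reaction energy on its own: larger, though not double; agreement between the two settings is counted; the accuracy of the continuum model is a separate matter. The rule, applied to this pair, misses by 1.4 kcal/mol, within the 1.6 kcal/mol allowed; in the gas phase as in the conductor-like model of acetonitrile, the lower reaction energy belongs to the 2-pyridyl member.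

How often such an estimate holds was counted on some computed cases of the class; for further cases it may hold less often.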